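Look at the reaction as drawn, `C[C:4](=O)[OH:1].N[CH:7]=O>>C[C:4](=O)[C:7](N)=O.[OH2:1]`, and you can list the bond changes straight away: C4-C7 and O1-H7 form, C7-H7 and C4-O1 break. That makes two bonds made and two bonds lost. What is C4 at the start? It is the carbon of the acid group in `C[C:4](=O)[OH:1]`, carrying a methyl group, a carbonyl oxygen and the hydroxyl oxygen O1. And C7? It is the carbonyl carbon of `N[CH:7]=O`, carrying an amino group, a carbonyl oxygen and H7. So O1 leaves C4 and picks up H7, while C4 and C7 end up joined in `C[C:4](=O)[C:7](N)=O`, with `[OH2:1]` as the second product. At the saddle point, the reacting atoms form a ring of four atoms: C4, O1, H7 and C7.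

Where does that saddle point come from? It was optimised at B3LYP-D3(BJ)/def2-SVP, and so were the minima on both sides. The levels M06-2X/def2-TZVP and ωB97M-V/def2-TZVP are single points on those geometries. Now you have two questions to keep in mind. How high is the saddle point at each level? And how far does that number differ from level to level?

Unless something else is named, an energy here is an electronic energy at B3LYP-D3(BJ)/def2-SVP in the gas phase, and a barrier is counted from the separated molecules. Start with the level of the geometries, where the calculation finds a barrier in electronic energy above the separated molecules at B3LYP-D3(BJ)/def2-SVP in the gas phase that comes to 67.6 kcal/mol. Now the first of the single points: here you get a barrier in electronic energy above the separated molecules at M06-2X/def2-TZVP//B3LYP-D3(BJ)/def2-SVP in the gas phase that comes to 74.0 kcal/mol. And the second? The computed value is a barrier in electronic energy above the separated molecules at ωB97M-V/def2-TZVP//B3LYP-D3(BJ)/def2-SVP in the gas phase that comes to 73.2 kcal/mol.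

What about the two sides of the reaction, with the saddle point left out? Take the levels in the same order. The optimisation level yields a reaction energy of 11.8 kcal/mol in electronic energy between the separate, relaxed molecules of the two sides at B3LYP-D3(BJ)/def2-SVP in the gas phase. Then you have a reaction energy of 9.0 kcal/mol in electronic energy between the separate, relaxed molecules of the two sides at M06-2X/def2-TZVP//B3LYP-D3(BJ)/def2-SVP in the gas phase. The last entry is a reaction energy of 8.7 kcal/mol in electronic energy between the separate, relaxed molecules of the two sides at ωB97M-V/def2-TZVP//B3LYP-D3(BJ)/def2-SVP in the gas phase.

Now return to the barrier and set each single point against the level of the geometries. Which way does each one go, and by how much? Going from B3LYP-D3(BJ)/def2-SVP to M06-2X/def2-TZVP//B3LYP-D3(BJ)/def2-SVP, in electronic energy in the gas phase, raises the barrier, counted from the separated molecules, by 6.4 kcal/mol. For the remaining level, going from B3LYP-D3(BJ)/def2-SVP to ωB97M-V/def2-TZVP//B3LYP-D3(BJ)/def2-SVP, in electronic energy in the gas phase, raises the barrier, counted from the separated molecules, by 5.6 kcal/mol.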